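`CC(C)[C:5]1=[CH:6][C@@H:3](C)[S:1](=O)(=O)[CH2:9]1`

Which bonds have to be made and broken between S1, C3, C5, C6 and C9 in `CC(C)[C:5]1=[CH:6][C@@H:3](C)[S:1](=O)(=O)[CH2:9]1>>CC(C)[C:5](/[CH:6]=[CH:3]\C)=[CH2:9].O=[S:1]=O`?

As drawn, from left to right, this step is a cheletropic loss of sulfur dioxide from a 3-sulfolene to a diene.

What does the reactant look like around these atoms? C3, C6, C5, C9 and S1 make up a five-membered ring, and C5-C6 is its one carbon-carbon double bond. S1 carries two oxo oxygen atoms and is bonded to C3 and C9. C3 is a stereocentre with a methyl group and one hydrogen. C9 is a methylene group with two hydrogens. C5 carries the isopropyl group, and C6 carries one hydrogen.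

Which bonds are lost outright? C3-S1 breaks and C9-S1 breaks. These two bonds are the only links between sulfur and the carbon skeleton, so S1 departs with its two oxygen atoms as sulfur dioxide.

What becomes of the carbon skeleton? No pair of atoms that stands apart in the reactant is joined in the products; the change lies in the bond orders. C3-C6 rises to a double bond, C5-C9 rises to a double bond, and C6-C5 drops to a single bond.

What is new in the organic product? The diene `[CH2:9]=[C:5](/[CH:6]=[CH:3]\C)C(C)C` is an open chain with no ring. C9 is now a terminal methylene group, and C3 is an alkene carbon with its methyl group and one hydrogen, no longer a stereocentre. The new C3-C6 double bond is drawn cis, with C5 and the methyl group on the same side.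

Counted from the reactant at its lowest located minimum: electronic energies, gas phase, geometries from B3LYP-D3(BJ)/def2-SVP throughout. This step's barrier is 23.7 kcal/mol at B3LYP-D3(BJ)/def2-SVP and 29.8 kcal/mol at B3LYP-D3(BJ)/def2-TZVP: it moves by +6.1 kcal/mol. For that change the class's median is +5.2 kcal/mol over 477 steps computed alike; eight of ten lie between +3.7 kcal/mol and +6.3 kcal/mol; this step lies inside that span. A next step of this class computed alike: its barrier at B3LYP-D3(BJ)/def2-SVP plus the class's median, give or take 1.5 kcal/mol, is what to expect at B3LYP-D3(BJ)/def2-TZVP: it held in eight of ten or more of these steps. This step's own sum, 28.9 kcal/mol, misses its barrier at B3LYP-D3(BJ)/def2-TZVP by 0.9 kcal/mol: within the allowance. This step's barrier is better taken from ωB97M-V/def2-TZVP, which on the same geometries gives 39.2 kcal/mol.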